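How does this thiosulfinate split into two molecules, and how high is the climb?

Good question, so let us take it slowly and begin at the reactant end of the path, where every bond stands as drawn. The step is written `CC(C)(C)[S@@:3](=[O:5])[S:2][CH2:1]c1ccc(F)cc1>>CC(C)(C)[S:3][OH:5].Fc1ccc([CH:1]=[S:2])cc1`. As drawn, from left to right, this step is a syn elimination of a thiosulfinate over five centres, giving a thiocarbonyl compound and a sulfenic acid. Now read the left side atom by atom. S3 carries the tert-butyl group, a double bond to O5 and a single bond to S2. S2 is joined to C1, and C1 carries the fluorophenyl ring, a second hydrogen and H1. Trace the chain from H1 through C1, S2 and S3 to O5 and you have met each labelled atom. Then read across the arrow. H1-O5 forms, H1-C1 breaks and S2-S3 breaks. On the right-hand side, C1-S2 rises to a double bond and S3-O5 drops to a single bond. The tert-butyl group stays on S3, and the ring stays on C1. So one molecule ends up holding S3, O5 and H1, and the other holds C1 and S2.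

Two conventions apply to everything that comes next. The charges are IAO charges and the bond orders are of Wiberg's kind, in the IAO basis. In addition, the level is B3LYP-D3(BJ)/def2-SVP in the gas phase, the energies are given in electronic energy and a barrier is counted from the minimum at the reactant end of the path, unless something else is named.

Walk now along the path. Look at H1, with its distances to O5 and C1, and at S2-S3: at 26% of the stretch of the path in which the bonds change, the electronic energy at B3LYP-D3(BJ)/def2-SVP in the gas phase is 8.6 kcal/mol above the minimum at the reactant end of the path, with H1-O5 at 1.63 Å (bond order 0.13), H1-C1 at 1.13 Å (0.78), S2-S3 at 2.49 Å (0.62).

Where does the transition state lie? 45% of the stretch of the path in which the bonds change lies before the transition state. The three forming and breaking bonds have made 51% of their change in bond order at the transition state, on average: by that measure (under 40% early, over 60% late) it is central; where it lies on the way, in per cent of the stretch, is another measure. At this saddle point the reacting atoms form a ring of five atoms. How high does it stand? The climb comes out as a 14.9 kcal/mol barrier above the minimum at the reactant end of the path, in electronic energy at B3LYP-D3(BJ)/def2-SVP in the gas phase. Beside it stands a 25.1 kcal/mol barrier above the minimum at the reactant end of the path, in electronic energy at ωB97M-V/def2-TZVP//B3LYP-D3(BJ)/def2-SVP in the gas phase.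

Next come the two bonds at H1. Do they change one after the other, or as a pair? Along the path H1-C1 and H1-O5 change together. H1-C1 and H1-O5 are about equally far along at the transition state. The path has a single stage. S2-S3 has its own question: where on the stretch does it reach the midpoint of its change? S2-S3 is half changed at 46% of the stretch of the path in which the bonds change.

Now return to H1-O5, H1-C1 and S2-S3 once more, on the other side of the saddle point: at 97% of the stretch of the path in which the bonds change, the electronic energy at B3LYP-D3(BJ)/def2-SVP in the gas phase is 6.2 kcal/mol above the minimum at the reactant end of the path, with H1-O5 at 0.99 Å (bond order 0.80), H1-C1 at 2.00 Å (0.06), S2-S3 at 2.86 Å (0.16). The whole step carries a reaction energy of 4.7 kcal/mol between the minima at the two ends of the path, in electronic energy at B3LYP-D3(BJ)/def2-SVP in the gas phase. A basis as small as def2-SVP describes oxidised sulfur poorly. This step's reaction energy is better taken from ωB97M-V/def2-TZVP, which on the same geometries gives +14.3 kcal/mol.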